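`[CH:7]#[N+:2][CH2-:5].C/[CH:9]=[CH:3]/[N+](=O)[O-]>>C[C@@H:9]1[CH2:5][N:2]=[CH:7][C@H:3]1[N+](=O)[O-]`

`[CH:7]#[N+:2][CH2-:5].C/[CH:3]=[CH:9]/C>>C[C@@H:3]1[CH:7]=[N:2][CH2:5][C@H:9]1C`

The two reactions shown share their class: either one, taken from left to right as drawn, is a 1,3-dipolar cycloaddition of a nitrile ylide to an alkene.

The single change between the two structures is the group on C3: a nitro group in the nitro member, a methyl group in the methyl member. On the left-hand side of each reaction stand two molecules: the nitrile ylide, with its chain of atoms C7, N2 and C5, and an alkene whose double bond joins C3 and C9. On the right-hand side stands one molecule, a five-membered ring with one nitrogen atom. The new bonds are C7-C3 and C5-C9, which close that ring. C3-C9 drops to a single bond. The triple bond of the ylide is a double bond in the ring, and no bond breaks. The changed group sits directly on C3, an atom whose bonds change: on the alkene carbon on the left-hand side, on the ring carbon bonded to C7 on the right-hand side.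

Two reaction energies within 1.0 kcal/mol of each other are too close to call; otherwise the more negative one is named as the lower; structures are not part of the comparison: reactants and products are the gas-phase ones in both media; right-hand side less left-hand side, taken between the separate, relaxed molecules of the two sides: that is either member's reaction energy; the level B3LYP-D3(BJ)/def2-SVP and electronic energy are common to the four reaction energies. Taken in the gas phase, the reaction energy is -68.4 kcal/mol in the nitro member's case and -68.7 kcal/mol in the methyl member's: a difference of 0.3 kcal/mol, too close to call. In a conductor-like polarizable continuum model of acetonitrile, -66.6 kcal/mol is computed as the reaction energy of the nitro member, -68.4 kcal/mol as that of the methyl member; the difference comes to 1.8 kcal/mol, and the lower value belongs to the methyl member. The methyl member's reaction energy less the nitro member's equals the energy of an exchange on paper, in which the methyl member's reaction runs forwards and the nitro member's backwards. The step from the gas phase to the conductor-like model of acetonitrile changes the reaction energy of the nitro member by +1.8 kcal/mol and that of the methyl member by +0.3 kcal/mol; the difference between the two changes by 1.5 kcal/mol, from -0.3 kcal/mol to -1.8 kcal/mol. Within the class (149 counted pairs from 176 reactions), this change of medium shifts a reaction energy by 0.5 kcal/mol and the difference within a pair by 0.4 kcal/mol, median sizes; in eight pairs out of ten the difference changes by at most 0.6 kcal/mol; a lower member is named in the gas phase in 115 pairs; in the conductor-like model of acetonitrile that member stays lower in 111, gives way in none, and the call is too close in 4; this pair is one of the pairs counted for the class. If a further pair from the class is to be judged, carry the difference in the gas phase over unchanged; eight times out of ten the difference in the conductor-like model of acetonitrile lies within 0.6 kcal/mol of that; of the 115 ranked pairs the ranking survives in 111; a difference changes by 0.4 kcal/mol in the median, a reaction energy on its own shifts by 0.5 kcal/mol: more, though not twice as much; agreement between the two settings is counted; the accuracy of the continuum model is a separate matter. In this pair the difference changes by 1.5 kcal/mol, outside the rule's 0.6 kcal/mol; in the gas phase no lower member can be named, while in the conductor-like model of acetonitrile the methyl member lies lower.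

How often such an estimate holds was counted on some computed cases of the class; for further cases it may hold less often.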